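`C/[N+:6]([O-:4])=[CH:2]/C1CC1.CC(=O)[C:5]#[CH:9]`

The bonds C2-C9 and O4-C5, and what has to give way to them, can be read from the reaction as drawn: `C/[N+:6]([O-:4])=[CH:2]/C1CC1.CC(=O)[C:5]#[CH:9]>>CC(=O)[C:5]1=[CH:9][C@@H:2](C2CC2)[N:6](C)[O:4]1`. As drawn, from left to right, this step is a 1,3-dipolar cycloaddition of a nitrone to an alkyne.

The nitrone `C/[N+:6]([O-:4])=[CH:2]/C1CC1` supplies three of the reacting atoms: C2, N6 and O4. N6 is the middle atom of that chain and carries a methyl group and a formal positive charge. O4, at one end, carries the formal negative charge. C2, at the other end, is joined to N6 by a double bond and bears one hydrogen and a cyclopropyl group. The alkyne `CC(=O)[C:5]#[CH:9]` supplies the other two reacting atoms, C5 and C9, joined by a triple bond. C9 is the terminal carbon and bears one hydrogen. C5 bears the acetyl group, whose carbonyl carbon is bonded directly to it.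

The carbon end of the nitrone, C2, bonds to the hydrogen-bearing end of the alkyne, C9, and C2-C9 forms. The oxygen end, O4, bonds to the acetyl-bearing end, C5, and O4-C5 forms. C2-N6 drops to a single bond, and C9-C5 drops to a double bond. O4 stays attached to N6, and neither atom carries a formal charge in the drawn product. What is new in `CC(=O)[C:5]1=[CH:9][C@@H:2](C2CC2)[N:6](C)[O:4]1` is a five-membered ring of O4, C5, C9, C2 and N6, with its one double bond between C5 and C9. C2 is now a stereocentre bearing hydrogen, the cyclopropyl group, N6 and C9.

Gas phase, electronic energies, barriers from the separated molecules; the geometries come from B3LYP-D3(BJ)/def2-SVP. The barrier of this step: 2.9 kcal/mol at B3LYP-D3(BJ)/def2-SVP; 8.2 kcal/mol at B3LYP-D3(BJ)/def2-TZVP; the move, +5.3 kcal/mol. The class's own record, 194 steps computed alike: a median move of +4.6 kcal/mol, eight of ten from +3.8 kcal/mol to +5.4 kcal/mol: this step lies inside that span. A next step of this class computed alike: its barrier at B3LYP-D3(BJ)/def2-SVP plus the class's median, give or take 0.8 kcal/mol, is what to expect at B3LYP-D3(BJ)/def2-TZVP: it held in eight of ten or more of these steps. Held against this step: the sum, 7.5 kcal/mol, lies 0.7 kcal/mol from the barrier at B3LYP-D3(BJ)/def2-TZVP, 8.2 kcal/mol: inside the allowance.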